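In `O=[N+]([O-])c1ccc([C:8]#[N+:4][CH2-:2])cc1.C1CC1[C:7]#[CH:6]>>O=[N+]([O-])c1ccc([C:8]2=[N:4][CH2:2][CH:6]=[C:7]2C2CC2)cc1`, a para-nitrophenyl ring sits on C8, which is bonded to N4 and through it to the methylene end C2, and a cyclopropyl ring sits on C7 of the alkyne, whose other carbon C6 carries a hydrogen. The step drawn here, read from left to right, is a 1,3-dipolar cycloaddition of a nitrile ylide to an alkyne. Two bonds form, C8-C7 and C2-C6. The product carries a five-membered ring, and the alkyne's triple bond is drawn there as a double bond, as is the ylide's C8-N4 triple bond.

What should such a pair do, judged from the structures alone? The forecaster thought the ylide would donate into the alkyne. The nitrophenyl ring on C8 should conjugate with the ylide and nudge the barrier up somewhat. Bending the alkyne and the near-linear ylide would cost some distortion energy. The forecaster reasoned that an early, asynchronous transition state should limit that cost. For the far end of the path, the forecaster argued that the pi bonds of a very reactive dipole and an alkyne would be traded for new ring bonds and well-conjugated double bonds, so the reaction energy should be strongly negative.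

How high is the climb? What follows is electronic energy at ωB97M-V/def2-TZVP on geometries from B3LYP-D3(BJ)/def2-SVP in the gas phase, with each barrier counted from the separated molecules, wherever nothing else is named. The step has a barrier of 8.1 kcal/mol above the separated molecules, in electronic energy at ωB97M-V/def2-TZVP//B3LYP-D3(BJ)/def2-SVP in the gas phase. The blind forecast of 8.5 kcal/mol for the barrier in electronic energy above the separated molecules at ωB97M-V/def2-TZVP//B3LYP-D3(BJ)/def2-SVP in the gas phase proved 0.4 kcal/mol too high, which counts as a hit.

Where else can the count begin? The two partners also form a complex, a starting point of its own. The same saddle point carries a barrier of 14.3 kcal/mol above the complex of the two partners, in electronic energy at ωB97M-V/def2-TZVP//B3LYP-D3(BJ)/def2-SVP in the gas phase.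

Does the number depend on the method? The geometries stay as they are, and only the level changes. On the geometries optimised at B3LYP-D3(BJ)/def2-SVP, the saddle point's and those of the minima on both sides, the barrier in electronic energy above the separated molecules in the gas phase comes to 5.1 kcal/mol at B3LYP-D3(BJ)/def2-SVP, 4.2 kcal/mol at PBE0-D3(BJ)/def2-SVP, 5.3 kcal/mol at PBE0-D3(BJ)/def2-TZVP, 9.2 kcal/mol at ωB97X-D/def2-TZVP and 8.1 kcal/mol at ωB97M-V/def2-TZVP. Each of these values can be set against the level that made the geometries. For the first of the others, in electronic energy in the gas phase, the change from B3LYP-D3(BJ)/def2-SVP to PBE0-D3(BJ)/def2-SVP//B3LYP-D3(BJ)/def2-SVP moves the barrier, counted from the separated molecules, by 0.9 kcal/mol: the two values count as about the same. For the second, in electronic energy in the gas phase, the change from B3LYP-D3(BJ)/def2-SVP to PBE0-D3(BJ)/def2-TZVP//B3LYP-D3(BJ)/def2-SVP moves the barrier, counted from the separated molecules, by 0.2 kcal/mol: the two values count as about the same. For the third, in electronic energy in the gas phase, the change from B3LYP-D3(BJ)/def2-SVP to ωB97X-D/def2-TZVP//B3LYP-D3(BJ)/def2-SVP raises the barrier, counted from the separated molecules, by 4.1 kcal/mol.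

Where does the step lead? The path ends with a reaction energy of -90.5 kcal/mol between the minima at the two ends of the path, in electronic energy at ωB97M-V/def2-TZVP//B3LYP-D3(BJ)/def2-SVP in the gas phase. It also carries a reaction energy of -85.2 kcal/mol between the minima at the two ends of the path, in electronic energy at B3LYP-D3(BJ)/def2-SVP in the gas phase. The step shows a reaction energy of -96.7 kcal/mol between the separate, relaxed molecules of the two sides, in electronic energy at ωB97M-V/def2-TZVP//B3LYP-D3(BJ)/def2-SVP in the gas phase. The blind forecast of -68.0 kcal/mol for the reaction energy in electronic energy between the separate, relaxed molecules of the two sides at ωB97M-V/def2-TZVP//B3LYP-D3(BJ)/def2-SVP in the gas phase proved 28.7 kcal/mol too high.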